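The bonds to be made and broken are named by the atom labels of the reaction `C[CH2:4]ON.[O:6]=[CH2:1]>>C[CH:4](ON)[CH2:1][OH:6]`. The steps of one class all share one pattern of changing bonds between the same elements; in this step a carbon-carbon bond forms, a hydrogen-oxygen bond forms, a carbon-hydrogen bond breaks and a carbon-oxygen double bond becomes a single bond; the members are steps that start from two molecules, taken from a public data set and computed anew. For the class it counts which bonds change and which of them share an atom, nothing else in the molecules; no member has more than 10 non-hydrogen atoms. One reactant, `C[CH2:4]ON`, is an ethyl group on the oxygen of an aminooxy group: its methylene carbon C4 bears the methyl group, that oxygen and two hydrogens, one of them H4. The nitrogen of the aminooxy group bears two hydrogens and stands two bonds from C4. The other reactant, `[O:6]=[CH2:1]`, is formaldehyde, whose carbon C1 carries two hydrogens and a double bond to the oxygen O6. Neither reactant holds a ring or a formal charge. C4-C1 forms between the methylene carbon and the carbonyl carbon. C4-H4 breaks at the methylene carbon, O6-H4 forms at the carbonyl oxygen, and C1-O6 drops to a single bond. At the saddle point the reacting atoms C4, C1, O6 and H4 form a ring of four atoms. In the product, `C[CH:4](ON)[CH2:1][OH:6]`, C4 bears one hydrogen and a hydroxymethyl group, with C1 as the carbon of that group and O6 as its hydroxyl oxygen. In this class two molecules meet at the saddle point; level, geometries and harmonic frequencies: B3LYP-D3(BJ)/def2-SVP, gas phase; both barriers count from the separated molecules. To the electronic barrier is added the change in zero-point energy, the energy that a molecule's vibrations keep even at absolute zero. This step's barrier: 71.9 kcal/mol in electronic energy, 71.4 kcal/mol with zero-point energy; the correction is -0.5 kcal/mol. The class is counted over 86 steps: their median correction is -2.0 kcal/mol, and four in five of them fall between -2.9 kcal/mol and -1.0 kcal/mol; the step told here lies over that range. On a further step of the class take 2.0 kcal/mol off the electronic barrier and keep a margin of 1.0 kcal/mol: that held in at least four of five counted steps. Here: 69.9 kcal/mol with the median correction, 71.4 kcal/mol by the calculation: 1.5 kcal/mol apart, outside the margin.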